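How high is the barrier of this step, and what does the answer depend on?

In `CO/[CH:9]=[CH:8]\[CH:5]=[CH2:1].FC[CH:7]=[O:2]>>CO[C@@H:9]1[CH:8]=[CH:5][CH2:1][C@@H:7](CF)[O:2]1`, a methoxy group sits on C9, at one end of the four-carbon chain, and C1 is a methylene end; a fluoromethyl group sits on C7, the carbonyl carbon of the aldehyde, next to O2. As drawn, from left to right, this step is a hetero-Diels-Alder reaction of a diene with a heterodienophile. C1-C7 and C9-O2 form, and the product ring holds six atoms. C5-C8 rises to a double bond. C1-C5 drops to a single bond, C8-C9 drops to a single bond and C7-O2 drops to a single bond. At the transition state the reacting atoms form a ring of six atoms, in the endo arrangement.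

From the structures the forecaster reasoned that the methoxy group would push electron density into the diene and concentrate it on C1. The forecaster reasoned that C1 would then reach for the electrophilic carbon C7. It thought the fluoromethyl group would make the aldehyde a better partner than a plain aldehyde. The forecaster expected charge transfer from the diene to the aldehyde to lower the barrier. The forecaster assumed that the methoxy group would point inward toward C1 and press on the forming ring. For the reaction energy the forecaster reasoned that two pi bonds would be traded for two sigma bonds. It thought that trade clearly downhill in electronic energy. The forecaster expected the carbonyl pi bond to be harder to break than an alkene pi bond, which would keep the energy release in check.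

The barrier needs a reference first: unless something else is named, an energy here is an electronic energy at ωB97M-V/def2-TZVP on geometries from B3LYP-D3(BJ)/def2-SVP in the gas phase and a barrier is counted from the separated molecules. The step faces a barrier of 17.8 kcal/mol in electronic energy above the separated molecules at ωB97M-V/def2-TZVP//B3LYP-D3(BJ)/def2-SVP in the gas phase. The blind forecast of 23.0 kcal/mol for the barrier in electronic energy above the separated molecules at ωB97M-V/def2-TZVP//B3LYP-D3(BJ)/def2-SVP in the gas phase lies 5.2 kcal/mol over the calculated value.

The next kind of energy brings in the zero-point term, and the step then faces a barrier of 20.7 kcal/mol in electronic energy with zero-point energy above the separated molecules at ωB97M-V/def2-TZVP//B3LYP-D3(BJ)/def2-SVP in the gas phase. Then comes a barrier of 19.3 kcal/mol in enthalpy above the separated molecules at ωB97M-V/def2-TZVP//B3LYP-D3(BJ)/def2-SVP in the gas phase. Turning to free energy, the harmonic count stands at a barrier of 35.1 kcal/mol in free energy (harmonic, 1 atm) above the separated molecules at ωB97M-V/def2-TZVP//B3LYP-D3(BJ)/def2-SVP in the gas phase. The treatment of the low modes gives a barrier of 34.8 kcal/mol in free energy (low modes after Grimme, 1 atm) above the separated molecules at ωB97M-V/def2-TZVP//B3LYP-D3(BJ)/def2-SVP in the gas phase.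

The standard state of a free energy for a dissolved species is a concentration of a mole per litre for every species. On that footing the harmonic count stands at a barrier of 33.2 kcal/mol in free energy (harmonic, 1 M) above the separated molecules at ωB97M-V/def2-TZVP//B3LYP-D3(BJ)/def2-SVP in the gas phase. With the low modes treated as well, the calculation arrives at a barrier of 32.9 kcal/mol in free energy (low modes after Grimme, 1 M) above the separated molecules at ωB97M-V/def2-TZVP//B3LYP-D3(BJ)/def2-SVP in the gas phase.

So far each barrier has been counted from the separated molecules. The other starting point is the complex of the two partners, the minimum at the reactant end of the path. From it the step faces a barrier of 22.6 kcal/mol in electronic energy above the complex of the two partners at ωB97M-V/def2-TZVP//B3LYP-D3(BJ)/def2-SVP in the gas phase. The same starting point also gives a barrier of 26.1 kcal/mol in free energy (low modes after Grimme, 1 M) above the complex of the two partners at ωB97M-V/def2-TZVP//B3LYP-D3(BJ)/def2-SVP in the gas phase. Counted from the complex of the two partners the barrier in electronic energy at B3LYP-D3(BJ)/def2-SVP in the gas phase is 7.0 kcal/mol higher than counted from the separated molecules. Keep basis-set superposition in mind: with a double-zeta basis, partners that sit close use each other's basis functions, so the complex and the saddle point both come out a few kcal/mol too low relative to the separated molecules.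

The step leads on to the ring. The step shows a reaction energy of -26.0 kcal/mol in electronic energy between the minima at the two ends of the path at ωB97M-V/def2-TZVP//B3LYP-D3(BJ)/def2-SVP in the gas phase. It also shows a reaction energy of -22.8 kcal/mol in electronic energy between the minima at the two ends of the path at B3LYP-D3(BJ)/def2-SVP in the gas phase. The two sides have a reaction energy of -35.7 kcal/mol in electronic energy between the separate, relaxed molecules of the two sides at ωB97M-V/def2-TZVP//B3LYP-D3(BJ)/def2-SVP in the gas phase. The blind forecast of -24.0 kcal/mol for the reaction energy in electronic energy between the separate, relaxed molecules of the two sides at ωB97M-V/def2-TZVP//B3LYP-D3(BJ)/def2-SVP in the gas phase lies 11.7 kcal/mol over the calculated value.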